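On the board we have an N-(hydroxymethyl) amide of acetic acid and the simplest imine, methanimine, and they end as one molecule, a carbinol carbon carrying methyl, hydroxyl, a methylamino group and a formamide nitrogen.

`C[C:1](=[O:11])[NH:3][CH2:12][OH:8].[NH:10]=[CH2:9]>>C[C:1]([OH:11])([NH:10][CH3:9])[NH:3][CH:12]=[O:8]`

As drawn, C9-H12, O11-H8 and C1-N10 form, while C12-H12 and O8-H8 break. Before we read anything on the atoms of the two partners, the reactant end of the path is one complex in which the two partners lie side by side.

The IAO charges on the named atoms, at B3LYP-D3(BJ)/def2-SVP, in e, each at the reactant end of the path, at the transition state and at the product end: H12 0.12, 0.07, 0.11; C12 0.07, 0.21, 0.30; O8 -0.53, -0.45, -0.47; H8 0.35, 0.34, 0.34; O11 -0.51, -0.53, -0.56; C1 0.44, 0.43, 0.42; N10 -0.41, -0.52, -0.42; C9 -0.09, -0.19, -0.28; N3 -0.33, -0.29, -0.33.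

N10 is the imine nitrogen, bonded to the methylene carbon C9 at the start and to the former amide carbonyl carbon C1 at the end, and N10 is more negative at the transition state than at either end of the path: by 0.11 e than at the reactant end, by 0.10 e than at the product end. C9 is the carbon that receives the hydrogen H12 and ends as the methyl group on nitrogen; among the named atoms N10 and C9 have become more negative on the way to the transition state, by 0.11 e and 0.10 e, more than any other. C12 is the methylene carbon between the amide nitrogen and the hydroxyl oxygen, the carbon that becomes the formyl carbon, and among the named atoms C12 has become more positive by 0.14 e on the way to the transition state, more than any other.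

Again reactant end, transition state, product end of the path: the Wiberg orders (IAO basis, at B3LYP-D3(BJ)/def2-SVP) of the bonds that change: C9-H12 0.00, 0.61, 0.95; O11-H8 0.03, 0.20, 0.77; C1-N10 0.00, 0.34, 1.00; C12-H12 0.93, 0.31, 0.00; O8-H8 0.83, 0.65, 0.10; C12-O8 1.01, 1.21, 1.67; N3-C12 0.96, 1.21, 1.29; C1-O11 1.63, 1.49, 0.98; C1-N3 1.25, 1.03, 0.92; C9-N10 2.05, 1.35, 1.02.

C12-H12 is the bond from that methylene carbon to the hydrogen that ends on the imine carbon, and O11-H8 is the bond from the carbonyl oxygen to the hydroxyl hydrogen; in the calculation, at the transition state C12-H12, which breaks, has gone through 67% of its change in bond order, the most among the bonds that form or break, and O11-H8, which forms, through 23%, the least.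

Added up over the changing bonds that end at one atom, the Wiberg orders at the reactant end of the path, at the transition state and at the product end come to: N10 (C1-N10 and C9-N10): 2.05, 1.69, 2.02, lowest at the transition state; C9 (C9-H12 and C9-N10): 2.05, 1.96, 1.97, the same within 0.10 at all three; C12 (C12-H12, C12-O8 and N3-C12): 2.90, 2.73, 2.96, lowest at the transition state.

Lowest at the transition state, by 0.10 or more against both ends, in 95, neither lowest nor highest by that much in 5, highest in 0: that is how the sum of the orders of an atom's changing bonds stands in every 100 named atoms, in the steps computed for this set as this one was, that have two or more such bonds and are more negative at the transition state than at either end of the path; N10 is among the 95 with the lowest sum at the transition state.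

For this transfer of two hydrogens with the closing of C1-N10, we get a barrier of 46.0 kcal/mol in electronic energy above the separated molecules at ωB97M-V/def2-TZVP//B3LYP-D3(BJ)/def2-SVP in the gas phase.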